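The question is which bonds change in `CC(=O)[CH:1]=[N+:9]=[N-:7].CCS(=O)(=O)[C:8]#[N:3]>>CCS(=O)(=O)[C:8]1=[N:3][N:7]=[N:9][C@H:1]1C(C)=O`, and what barrier this step carries.

In the diazo compound `CC(=O)[CH:1]=[N+:9]=[N-:7]`, C1 bears one hydrogen and an acetyl group and is double-bonded to N9, the central nitrogen of the diazo unit, which carries a formal positive charge; N7, the terminal nitrogen, carries a formal negative charge. In the nitrile `CCS(=O)(=O)[C:8]#[N:3]`, C8 bears an ethylsulfonyl group and is triply bonded to N3, which has no other substituent. As drawn, from left to right, this step is a 1,3-dipolar cycloaddition of a diazo compound to a nitrile.

Two bonds form: C1-C8 joins the diazo carbon to the nitrile carbon, and N7-N3 joins the terminal nitrogen of the diazo unit to the nitrile nitrogen. C1-N9 drops to a single bond, and C8-N3 drops to a double bond. The product `CCS(=O)(=O)[C:8]1=[N:3][N:7]=[N:9][C@H:1]1C(C)=O` has a new ring of C1, C8, N3, N7 and N9, in which C1 is a stereocentre bearing its hydrogen and the acetyl group, C8 bears the ethylsulfonyl group, and N7 and N9 carry no formal charge.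

The two barriers are taken from the separated molecules; one level serves throughout, B3LYP-D3(BJ)/def2-SVP, for geometries and harmonic frequencies too; free energies are for ideal gases at 1 atm each, 298.15 K; in this class two molecules meet at the saddle point. Three terms lead from the electronic barrier to the free energy of activation: zero-point energy, thermal enthalpy, and minus the temperature times the entropy, each as a change. This step's barrier goes from 4.2 kcal/mol in electronic energy to 18.9 kcal/mol in free energy: by +14.7 kcal/mol. The entropy term alone comes to +14.0 kcal/mol: at the saddle point two molecules move as one unit, and free motion has turned into vibration. Among 55 steps of this class the correction runs from +12.5 kcal/mol to +14.7 kcal/mol in four cases of five, with +14.0 kcal/mol as its median; the step told here lies at the upper end of that range. To estimate a further step of this class, add 14.0 kcal/mol to its electronic barrier and expect to be within 1.5 kcal/mol, as for at least four in five counted steps. The rule's answer for this step is 18.2 kcal/mol, the calculated barrier 18.9 kcal/mol; they part by 0.7 kcal/mol: inside the margin. This step's electronic barrier is better taken from ωB97M-V/def2-TZVP, which on the same geometries gives 12.3 kcal/mol.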